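Groups at the reacting atoms, straight from the drawing `CC(C)C[C@H:4]1[CH2:5][C:6](=O)[CH2:3]1>>CC(C)C[CH:4]=[CH2:3].O=[C:6]=[CH2:5]`: an isobutyl group and one hydrogen on C4, the carbonyl oxygen on C6, two hydrogens each on C3 and C5.

The step drawn here, read from left to right, is a [2+2] cycloreversion of a cyclobutanone to a ketene and an alkene.

Left side: one molecule, `CC(C)C[C@H:4]1[CH2:5][C:6](=O)[CH2:3]1`, with a four-membered ring of C3, C4, C5 and C6. Right side: two molecules, the alkene `CC(C)C[CH:4]=[CH2:3]` and the ketene `O=[C:6]=[CH2:5]`. Gone on the right are C5-C4 and C3-C6, two ring bonds that share no atom. Each product carries one of the other two ring bonds: C4-C3 rises to a double bond in the alkene, and C5-C6 rises to a double bond in the ketene. C6 ends as the central carbon of the ketene and C5 as its methylene end. C3 is the methylene end of the alkene, and C4 is the alkene carbon with the isobutyl group.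

The class is one in which one molecule becomes two; both reaction energies are differences between the separate, relaxed molecules of the two sides, product side less reactant side; everything here is at B3LYP-D3(BJ)/def2-SVP in the gas phase, the geometries and harmonic frequencies too. This step's reaction energy is 26.6 kcal/mol in electronic energy and 21.9 kcal/mol with zero-point energy: a correction of -4.7 kcal/mol. Zero-point energy is what vibrations hold even at absolute zero; one molecule ends as two, so some vibrations have turned into free motion, and the product side holds less zero-point energy. Class aside, over 8,144 computed steps in which one molecule becomes two, none larger than 24 non-hydrogen atoms, -3.8 kcal/mol is the median correction, and from -5.0 kcal/mol to -2.4 kcal/mol lie four in five; for a step whose class is not counted, that gives: electronic reaction energy less 3.8 kcal/mol, margin 1.4 kcal/mol. -4.6 kcal/mol is the median correction of 53 counted steps of this one class; four in five of them lie from -5.0 kcal/mol to -4.4 kcal/mol; the step told here stands inside that range. The reaction energy with zero-point energy of a further step of this class is estimated by its electronic reaction energy less 4.6 kcal/mol, the margin being 0.4 kcal/mol, that range's farthest reach from its median; neither margin says how accurate a reaction energy is at this level: each measures the spread of the correction. On this step, by the count of molecules alone, 26.6 kcal/mol less 3.8 kcal/mol gives 22.8 kcal/mol, 0.9 kcal/mol from the computed 21.9 kcal/mol: inside the count's margin of 1.4 kcal/mol. Worked with the class's median, 26.6 kcal/mol less 4.6 kcal/mol comes to 22.0 kcal/mol, 0.1 kcal/mol from the computed 21.9 kcal/mol, inside the class's margin of 0.4 kcal/mol; on this step the class's rule is the closer of the two.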